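`O=[S:7]1(=O)[CH2:1][CH:5]=[C:6](C2CC2)[C@@H:9]1c1ccccc1>>O=[S:7]=O.c1ccc(/[CH:9]=[C:6](/C2CC2)[CH:5]=[CH2:1])cc1`

`O=[S:7]1(=O)[CH2:1][CH:5]=[C:6](c2ncco2)[C@@H:9]1c1ccccc1>>O=[S:7]=O.c1ccc(/[CH:9]=[C:6](/c2ncco2)[CH:5]=[CH2:1])cc1`

Read from left to right, both reactions drawn here are of one class: each is a cheletropic loss of sulfur dioxide from a 3-sulfolene to a diene.

What stays the same in both reactions is the ring: five members, one sulfur and four carbons, with two oxygens double-bonded to the sulfur. Going round from the sulfur, S7 is bonded to the methylene carbon C1, and C1 is bonded to C5, which carries one hydrogen. C5 is double-bonded to C6, C6 is bonded to C9, and C9 closes the ring back to S7. C9 is a stereocentre and carries a phenyl group and one hydrogen.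

In both the cyclopropyl member and the oxazol-2-yl member, C1-S7 and C9-S7 break, and no new bond forms between atoms that were apart. In the carbon chain left behind, C1-C5 rises to a double bond, C6-C9 rises to a double bond and C5-C6 drops to a single bond.

The one group that is changed sits on C6, next to C9, a carbon that loses its bond to S7. In the cyclopropyl member that group is a three-membered ring of carbons, joined through one of them. In the oxazol-2-yl member it is a five-membered ring of three carbons, one nitrogen and one oxygen, joined through the carbon between nitrogen and oxygen.

The products are sulfur dioxide and a diene with a methylene end at C1, the phenyl group on C9 and the changed group on C6.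

All barriers here are electronic energies in the gas phase; each structure is the one optimised at B3LYP-D3(BJ)/def2-SVP, whatever the level of its energy; two barriers that lie 1.0 kcal/mol or less apart count as too close to call; the zero of both barriers is the reactant at its lowest located minimum.

The cyclopropyl member comes to a barrier of 32.9 kcal/mol at M06-2X/def2-TZVP, the oxazol-2-yl member to one of 31.0 kcal/mol; the oxazol-2-yl member's is the lower by 1.9 kcal/mol.

The cyclopropyl member's barrier stands at 35.7 kcal/mol and the oxazol-2-yl member's at 34.0 kcal/mol at ωB97M-V/def2-TZVP: the two lie 1.7 kcal/mol apart, and the oxazol-2-yl member has the lower barrier.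

The change from M06-2X/def2-TZVP to ωB97M-V/def2-TZVP moves the cyclopropyl member's barrier by +2.8 kcal/mol and the oxazol-2-yl member's by +3.0 kcal/mol; the gap between the two, counted as the oxazol-2-yl member's barrier less the cyclopropyl member's, changes from -1.9 kcal/mol to -1.7 kcal/mol, by 0.2 kcal/mol.

For the 397 pairs counted in this class, which 293 reactions make up, a barrier's move has a median size of 2.1 kcal/mol, a gap's move one of 0.2 kcal/mol, and eight of ten gaps move by no more than 0.4 kcal/mol; where the gap is called at M06-2X/def2-TZVP, in 240 pairs, the order holds at ωB97M-V/def2-TZVP in 227, turns in none and is too close to call in 13; this pair is among those counted.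

As for a further pair of this class, what the gap is at M06-2X/def2-TZVP serves as the estimate at ωB97M-V/def2-TZVP, and 0.4 kcal/mol is what eight of ten keep within; against a gap's 0.2 kcal/mol, a barrier's own median move is 2.1 kcal/mol: twice as much or more; none of these numbers says how accurate either level is.

With 0.2 kcal/mol, the move of this pair's gap lies within the 0.4 kcal/mol that eight of ten keep; the pair's order holds: the oxazol-2-yl member has the lower barrier at M06-2X/def2-TZVP and at ωB97M-V/def2-TZVP.

How often such an estimate holds was counted on some computed cases of the class; for further cases it may hold less often.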